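Look at the two ends of the carbon chain in this reaction, a methyl group at one and a phenyl ring at the other: `C/[CH:9]=[CH:10]/[CH:2]=[CH:3]\[CH:1]=[CH:7]/[CH2:5]c1ccccc1>>C[CH2:9]\[CH:10]=[CH:2]/[CH:3]=[CH:1]\[CH:7]=[CH:5]\c1ccccc1`. As drawn, from left to right, this step is a [1,7]-sigmatropic hydrogen shift. What sits at the reacting atoms? At one end, C9 carries the methyl group and one hydrogen, and a double bond joins it to C10. At the other end, C5 is a methylene carbon that carries the phenyl ring and two hydrogens, and one of those two is H5. Between these ends runs a chain of seven carbons, in the order C9, C10, C2, C3, C1, C7, C5. In the reactant, you find double bonds at C9-C10, C2-C3 and C1-C7, with single bonds at C10-C2, C3-C1 and C7-C5 between them. The molecule is a conjugated triene with a methylene group attached at one terminus. Which bonds change? Start with the hydrogen: H5-C5 breaks, and at the opposite end of the chain a new bond, H5-C9, forms. Now the carbon chain: C5-C7 rises to a double bond, C1-C3 rises to a double bond, and C2-C10 rises to a double bond. Meanwhile C7-C1 drops to a single bond, C3-C2 drops to a single bond, and C10-C9 drops to a single bond. Does the carbon chain come apart anywhere? No, all seven carbons stay linked in the same order. What is new in the product? The methyl end has become an ethyl group, with C9 now bearing two hydrogens, and the phenyl ring now stands on a double-bonded carbon, C5, which bears one hydrogen. Counted from the reactant at its lowest located minimum: electronic energies, gas phase, geometries from B3LYP-D3(BJ)/def2-SVP throughout. This step's barrier reads 25.3 kcal/mol at M06-2X/def2-TZVP and 26.6 kcal/mol at ωB97M-V/def2-TZVP, a move by +1.3 kcal/mol. Of its class 151 steps are computed alike: for them that move has a median of +1.4 kcal/mol, and eight of ten lie between +1.0 kcal/mol and +1.9 kcal/mol: this step lies inside that span. The barrier at M06-2X/def2-TZVP with the class's median added came within 0.5 kcal/mol of the barrier at ωB97M-V/def2-TZVP in eight of ten or more of these steps: allow for as much on a next step of the class. This step's own sum, 26.7 kcal/mol, misses its barrier at ωB97M-V/def2-TZVP by 0.1 kcal/mol: within the allowance.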